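Two bonds to keep straight in `C[C:2](=[CH2:6])[CH2:9][S@@:7](C)=[N:3]S(=O)(=O)C#N>>C[C:2]([CH2:6][N:3](S(=O)(=O)C#N)[S:7]C)=[CH2:9]`: C6-N3 has to form and C9-S7 has to break. Reading the left side: S7 carries a methyl group, the carbon C9 and a double bond to N3, and N3 carries the sulfonyl group with the cyano group on it. C9 hangs on C2, C2 carries a methyl group, and C2 is doubly bonded to the methylene end C6. On the right side N3 holds C6, S7 and the sulfonyl group, and S7 keeps its methyl group and N3. Along the carbon chain, C2-C9 rises to a double bond and C6-C2 drops to a single bond; off the chain, S7-N3 also drops to a single bond. So nitrogen ends up on the methylene end C6, and sulfur lets go of C9, the other end of the three-carbon unit.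

The step drawn here, read from left to right, is a [2,3] rearrangement of an allyl sulfilimine to an N-allyl sulfenamide.

Everything in these notes hangs on one set of geometries: the saddle point and the minima on both sides were optimised at B3LYP-D3(BJ)/def2-SVP, and each other level is a single point on those structures. How high is the barrier at the geometry's own level? What is the reaction energy there? How far do both numbers differ at the other levels? I am noting them side by side, with no ranking of the levels.

Energies are given in electronic energy at B3LYP-D3(BJ)/def2-SVP in the gas phase and a barrier is counted from the reactant at its lowest located minimum, unless something else is named. Starting from the geometry's own level, the calculation gives a barrier of 17.0 kcal/mol in electronic energy above the reactant at its lowest located minimum at B3LYP-D3(BJ)/def2-SVP in the gas phase. The step as a whole comes out with a reaction energy that comes to -20.9 kcal/mol in electronic energy between the reactant and the product, each at its lowest located minimum at B3LYP-D3(BJ)/def2-SVP in the gas phase.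

Now the single points. What does PBE0-D3(BJ)/def2-TZVP say? On those geometries it yields a barrier of 23.5 kcal/mol in electronic energy above the reactant at its lowest located minimum at PBE0-D3(BJ)/def2-TZVP//B3LYP-D3(BJ)/def2-SVP in the gas phase. For the whole step it has a reaction energy that comes to -10.6 kcal/mol in electronic energy between the reactant and the product, each at its lowest located minimum at PBE0-D3(BJ)/def2-TZVP//B3LYP-D3(BJ)/def2-SVP in the gas phase. Going from B3LYP-D3(BJ)/def2-SVP to PBE0-D3(BJ)/def2-TZVP//B3LYP-D3(BJ)/def2-SVP, in electronic energy in the gas phase, raises the barrier, counted from the reactant at its lowest located minimum, by 6.5 kcal/mol.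

And M06-2X/def2-TZVP, on the same geometries? Here the saddle point comes out with a barrier of 25.9 kcal/mol in electronic energy above the reactant at its lowest located minimum at M06-2X/def2-TZVP//B3LYP-D3(BJ)/def2-SVP in the gas phase. The two ends of the step are separated by a reaction energy that comes to -13.9 kcal/mol in electronic energy between the reactant and the product, each at its lowest located minimum at M06-2X/def2-TZVP//B3LYP-D3(BJ)/def2-SVP in the gas phase. Going from B3LYP-D3(BJ)/def2-SVP to M06-2X/def2-TZVP//B3LYP-D3(BJ)/def2-SVP, in electronic energy in the gas phase, raises the barrier, counted from the reactant at its lowest located minimum, by 8.9 kcal/mol.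

What about ωB97M-V/def2-TZVP, with the same basis set as the two before it? On those geometries it comes to a barrier of 26.8 kcal/mol in electronic energy above the reactant at its lowest located minimum at ωB97M-V/def2-TZVP//B3LYP-D3(BJ)/def2-SVP in the gas phase. For the whole step I note a reaction energy that comes to -13.2 kcal/mol in electronic energy between the reactant and the product, each at its lowest located minimum at ωB97M-V/def2-TZVP//B3LYP-D3(BJ)/def2-SVP in the gas phase. Going from B3LYP-D3(BJ)/def2-SVP to ωB97M-V/def2-TZVP//B3LYP-D3(BJ)/def2-SVP, in electronic energy in the gas phase, raises the barrier, counted from the reactant at its lowest located minimum, by 9.8 kcal/mol.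

And the last one, ωB97X-D/6-311+G(d,p), with its different basis set? On the same geometries it yields a barrier of 23.0 kcal/mol in electronic energy above the reactant at its lowest located minimum at ωB97X-D/6-311+G(d,p)//B3LYP-D3(BJ)/def2-SVP in the gas phase. Across the step it has a reaction energy that comes to -19.6 kcal/mol in electronic energy between the reactant and the product, each at its lowest located minimum at ωB97X-D/6-311+G(d,p)//B3LYP-D3(BJ)/def2-SVP in the gas phase. Going from B3LYP-D3(BJ)/def2-SVP to ωB97X-D/6-311+G(d,p)//B3LYP-D3(BJ)/def2-SVP, in electronic energy in the gas phase, raises the barrier, counted from the reactant at its lowest located minimum, by 6.0 kcal/mol.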